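The problem. Take the step `[H]/N=C\[N@H+:4]([O-:5])[CH3:1]>>[H]/N=C\[NH:4][O:5][CH3:1]`. How high is the barrier, and is the transition state nearer in character to the reactant side, to the product side, or in between? Unless something else is named, an energy here is an electronic energy at B3LYP-D3/TZVP in the gas phase, and a barrier is counted from the reactant as the data set optimised it on its own. The energies are the RGD1 data set's own, at B3LYP-D3/TZVP; the set assigned the saddle point to this reaction with a trained classifier and reports no path followed from it at a DFT level; bond orders and charges are ours, at B3LYP-D3(BJ)/def2-SVP on the data set's geometries.

I read the reactant. N4 carries four substituents: a hydrogen, the methyl carbon C1, the oxide oxygen O5 and the imine carbon. N4 is drawn with a positive formal charge, O5 with a negative one. That is my picture of one side.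

Now the product. N4 keeps its hydrogen, keeps O5 and keeps the imine carbon. The methyl carbon C1 is bonded to O5. Both formal charges are gone. The imine end is drawn the same on both sides, and I leave it alone.

I commit to the bond list. C1-N4 breaks. C1-O5 forms. The nitrogen-oxygen bond is single in both drawings. Nothing else changes, and there is one molecule on each side.

What shape does the saddle point have? C1, N4 and O5 are the only reacting atoms, and N4 and O5 stay bonded to each other, so the three close a ring of three atoms. How does the methyl carbon sit between its two partners there? The calculation gives C1-O5 at 1.91 Å and C1-N4 at 1.85 Å at the transition state.

How much bonding do those contacts hold? I need a definition here: by bond order is meant the Wiberg bond order in the IAO basis, by charge the IAO charge, at B3LYP-D3(BJ)/def2-SVP on the data set's geometries. With that, the calculation gives a C1-O5 bond order of 0.41 at the transition state and a C1-N4 bond order of 0.46.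

How far has each bond come? On that: C1-O5 stands at 39% of its change in bond order, and C1-N4 stands at 53% of its change in bond order. And the two as a pair? Here on average the two forming and breaking bonds stand at 46% of their change in bond order. On the position question, the transition state is central.

Now the height. What does it cost to hold a methyl carbon between nitrogen and oxygen in such a ring? The calculation gives a barrier of 59.9 kcal/mol in electronic energy at B3LYP-D3/TZVP in the gas phase (above the reactant as the data set optimised it on its own).

What does removing the two formal charges do to the energy balance? The calculation gives a reaction energy of -19.0 kcal/mol in electronic energy at B3LYP-D3/TZVP in the gas phase (between the molecules of the two sides, each as the data set optimised it on its own).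

And the way back, methyl from oxygen to nitrogen? For that the calculation gives a 78.8 kcal/mol reverse barrier in electronic energy at B3LYP-D3/TZVP in the gas phase (above the product as the data set optimised it on its own).

The answer: a barrier of 59.9 kcal/mol in electronic energy at B3LYP-D3/TZVP in the gas phase (above the reactant as the data set optimised it on its own); a central transition state.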